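`[Au+:4]<-1(<-[C:1](c2c(ccc(c2)NS(=O)(c2cc(NC)nc(Br)c2)=O)[NH2:5])#[C:3]1C)<-[C:2]1N(CCN1c1c(C)cc(cc1C)C)c1c(cc(C)cc1C)C>>[Au:4]([C:1]1c2cc(ccc2[NH2+:5][C:3]=1C)NS(c1cc(NC)nc(Br)c1)(=O)=O)<-[C:2]1N(c2c(cc(C)cc2C)C)CCN1c1c(C)cc(cc1C)C`

At one end of the drawing lies a pyridine ring bearing a bromine atom and a methylamino group. A sulfonyl group on that ring leads through a sulfonamide nitrogen to a benzene ring. This ring carries the amino nitrogen N5 and, on the neighbouring ring carbon, the alkyne carbon C1. The alkyne C1-C3 ends in a methyl group on C3, and Au4 sits side-on across C1 and C3. In the starting complex Au4 bears a dimesityl imidazolidinylidene carbene. The step is the closure of a five-membered ring by a neighbouring heteroatom on a gold-bound alkyne. By the drawing, C3-N5 forms while Au4-C3 breaks. The energies and coordinates stem from a neural network potential, OrbMol v2. The system holds one positive charge overall, and the counterion was left out.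

The forecaster had the drawing, the kind of step, the method and a note on the starting form, but no number. The forecaster took the carbene as a strong donor that held the cation firmly yet left the alkyne less electrophilic, with gold lying across C1 and C3, perhaps a little nearer C1. The forecaster reasoned that attack by N5 on C3 had to come from the face opposite the metal, and that the endo closure demanded that the alkyne bend before N5 could reach C3. The methyl group on C3 was judged to stabilise positive charge there at the price of slight hindrance, while the aryl group on C1 was taken, probably wrongly, to invite gold to slide onto C1; such an electron-rich ring by itself tends to stabilise positive charge at C1 and favour gold on C3. The sulfonamide nitrogen was thought to do little to the nucleophilicity of N5. With no base present to take up the proton, the forecaster judged that the product had to keep a full ammonium charge on N5 and forgo the aromaticity of an indole. It reasoned that a strong carbon-nitrogen bond and a firm vinyl-gold sigma bond still replaced a pi bond and a weak side-on hold, which pointed to a modestly downhill step. The saddle point was pictured as slightly early to middling, with gold already slipped towards C1.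

OrbMol v2 was fitted to ωB97M-V/def2-TZVPD, and a small network taught at this level on like steps corrected its electronic energies. The electronic energies hold no zero-point energy. Barriers count from the starting form, in gas-phase electronic energy. The ring closure costs a climb of 12.9 kcal/mol to the saddle point. The barrier belongs to a single starting conformer. For the barrier the guess came to 14.0 kcal/mol, 1.1 kcal/mol too high. The step ends 5.7 kcal/mol below its start. For end minus start the forecast came to -7.0 kcal/mol, 1.3 kcal/mol too low. C3-N5 passes from 2.26 Å at the saddle point to 1.52 Å in the second minimum. For C3-N5 in the transition structure the forecast came to 2.02 Å, 0.24 Å too short. In the first minimum Au4-C3 is 2.24 Å, at the saddle point 2.69 Å, in the second minimum 3.04 Å. On Au4-C3 at the saddle point the forecaster gave 2.80 Å, which is 0.11 Å too long. Au4-C1 is 2.23 Å in the first minimum, 2.08 Å at the saddle point and 2.04 Å in the second minimum. C1-C3 is 1.23 Å in the first minimum, 1.26 Å at the saddle and 1.33 Å in the second minimum. The angle Au4-C1-C3 reads 105° in the transition structure, against 74° in the first minimum and 127° in the second minimum. The angle C2-Au4-C1 runs from 178° at the transition state to 177° in the second minimum. The other steps of the cycle were left out.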